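Student: How high is the barrier of this step, and how far does the number differ from one level of theory to another?

Tutor: Start from the bonds in `C[Si](C)(C)[N:6]=[N+:5]=[N-:9].C[C:8]([N+](=O)[O-])=[CH2:4]>>C[Si](C)(C)[N:6]1[N:5]=[N:9][C@:8](C)([N+](=O)[O-])[CH2:4]1`: N6-C4 and N9-C8 have to form. The drawing has no bond that breaks outright, but N6-N5 drops to a single bond and C4-C8 drops to a single bond. N6 keeps the trimethylsilyl group, and C8 keeps its methyl and nitro groups. The drawn product is a ring of five atoms, running N6, N5, N9, C8, C4 and back to N6. As drawn, from left to right, this step is a 1,3-dipolar cycloaddition of an azide to an alkene.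

Now to your question. The saddle point and the minima on both sides were optimised at B3LYP-D3(BJ)/def2-SVP, and every other level is a single point on those structures. At the saddle point the reacting atoms form a ring of five atoms. So three things are open. How high is the barrier at the level of the geometries? What does each other level give? And how far does each stand from that first value?

Energies are given in electronic energy at B3LYP-D3(BJ)/def2-SVP in the gas phase and a barrier is counted from the separated molecules, unless something else is named. For the level of the geometries, the calculation finds a 12.6 kcal/mol barrier at B3LYP-D3(BJ)/def2-SVP in the gas phase, in electronic energy, above the separated molecules. The first single point on these structures yields a 20.1 kcal/mol barrier at B3LYP/6-31G(d)//B3LYP-D3(BJ)/def2-SVP in the gas phase, in electronic energy, above the separated molecules. Next in the row comes a 17.2 kcal/mol barrier at B3LYP-D3(BJ)/def2-TZVP//B3LYP-D3(BJ)/def2-SVP in the gas phase, in electronic energy, above the separated molecules. Then we reach a 14.6 kcal/mol barrier at M06-2X/6-31G(d)//B3LYP-D3(BJ)/def2-SVP in the gas phase, in electronic energy, above the separated molecules. Beside it stands a 15.6 kcal/mol barrier at M06-2X/6-311+G(d,p)//B3LYP-D3(BJ)/def2-SVP in the gas phase, in electronic energy, above the separated molecules. The row closes with a 17.1 kcal/mol barrier at ωB97X-D/6-311+G(d,p)//B3LYP-D3(BJ)/def2-SVP in the gas phase, in electronic energy, above the separated molecules.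

You will also want the two ends of the step, so take the product against the reactants in the same order. The level of the geometries assigns a reaction energy of -21.3 kcal/mol at B3LYP-D3(BJ)/def2-SVP in the gas phase, in electronic energy, between the separate, relaxed molecules of the two sides. The first single point yields a reaction energy of -14.7 kcal/mol at B3LYP/6-31G(d)//B3LYP-D3(BJ)/def2-SVP in the gas phase, in electronic energy, between the separate, relaxed molecules of the two sides. Next comes a reaction energy of -14.4 kcal/mol at B3LYP-D3(BJ)/def2-TZVP//B3LYP-D3(BJ)/def2-SVP in the gas phase, in electronic energy, between the separate, relaxed molecules of the two sides. After that we have a reaction energy of -28.0 kcal/mol at M06-2X/6-31G(d)//B3LYP-D3(BJ)/def2-SVP in the gas phase, in electronic energy, between the separate, relaxed molecules of the two sides. Then the calculation returns a reaction energy of -25.6 kcal/mol at M06-2X/6-311+G(d,p)//B3LYP-D3(BJ)/def2-SVP in the gas phase, in electronic energy, between the separate, relaxed molecules of the two sides. Last in the row stands a reaction energy of -25.3 kcal/mol at ωB97X-D/6-311+G(d,p)//B3LYP-D3(BJ)/def2-SVP in the gas phase, in electronic energy, between the separate, relaxed molecules of the two sides.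

That leaves your second question, and here each barrier is measured against the level of the geometries. Begin with the first single point: going from B3LYP-D3(BJ)/def2-SVP to B3LYP/6-31G(d)//B3LYP-D3(BJ)/def2-SVP, in electronic energy in the gas phase, raises the barrier, counted from the separated molecules, by 7.5 kcal/mol. For the next one in the row, going from B3LYP-D3(BJ)/def2-SVP to B3LYP-D3(BJ)/def2-TZVP//B3LYP-D3(BJ)/def2-SVP, in electronic energy in the gas phase, raises the barrier, counted from the separated molecules, by 4.6 kcal/mol. Moving along, going from B3LYP-D3(BJ)/def2-SVP to M06-2X/6-31G(d)//B3LYP-D3(BJ)/def2-SVP, in electronic energy in the gas phase, raises the barrier, counted from the separated molecules, by 2.0 kcal/mol. One place further on, going from B3LYP-D3(BJ)/def2-SVP to M06-2X/6-311+G(d,p)//B3LYP-D3(BJ)/def2-SVP, in electronic energy in the gas phase, raises the barrier, counted from the separated molecules, by 3.0 kcal/mol. And for the final single point, going from B3LYP-D3(BJ)/def2-SVP to ωB97X-D/6-311+G(d,p)//B3LYP-D3(BJ)/def2-SVP, in electronic energy in the gas phase, raises the barrier, counted from the separated molecules, by 4.5 kcal/mol.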